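Let us begin with what stands on the board: `CO[B:6](OC)[C@H:7]1[CH:4]=[CH:8][C:3](F)=[CH:5]1>>CO[B:6](OC)[C@@H:4]1[CH:7]=[CH:5][C:3](F)=[CH:8]1`. On the left, boron with its two methoxy groups sits on C7, the one saturated carbon of the five-membered ring, and C7 also carries a hydrogen. The ring neighbours of C7 are C4 and C5, and each of these bears a hydrogen and nothing else. The fluorine sits on C3, which is bonded to C5 and C8, so it stands next to C5 and one atom further from C4. On the right, boron sits on C4, and the fluorine is still on C3.

Now we read the changes off the drawing. B6-C7 breaks and B6-C4 forms. C7-C5 rises to a double bond, and so does C8-C3. C4-C8 drops to a single bond, and so does C3-C5.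

The step drawn here, read from left to right, is a [1,5]-sigmatropic shift of a boryl group around a cyclopentadiene ring. The two sides of this step are mirror images of one molecule, which a drawing without stereo marks does not show: the step is degenerate.

The saddle point and the minima on both sides were optimised at B3LYP-D3(BJ)/def2-SVP, and each further level here is a single point on those structures. How high does the saddle point stand above the reactant? And how far does that number differ from one level to another? Energies are given in electronic energy at B3LYP-D3(BJ)/def2-SVP in the gas phase and a barrier is counted from the reactant at its lowest located minimum, unless something else is named.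

We take the differences ahead of the barriers, one functional after another. With B3LYP-D3(BJ)/def2-SVP as the reference, M06-2X/6-31G(d)//B3LYP-D3(BJ)/def2-SVP gives a barrier, counted from the reactant at its lowest located minimum, that is 1.6 kcal/mol lower, in electronic energy in the gas phase. On the board, the next line is this: with B3LYP-D3(BJ)/def2-SVP as the reference, PBE0-D3(BJ)/def2-TZVP//B3LYP-D3(BJ)/def2-SVP gives a barrier, counted from the reactant at its lowest located minimum, that is 1.5 kcal/mol lower, in electronic energy in the gas phase.

Three basis sets remain, all with one functional, and we go through them in turn. With B3LYP-D3(BJ)/def2-SVP as the reference, ωB97X-D/def2-SVP//B3LYP-D3(BJ)/def2-SVP moves the barrier, counted from the reactant at its lowest located minimum, by no more than 0.2 kcal/mol, in electronic energy in the gas phase: the two values count as about the same. Moving on to the second basis set, with B3LYP-D3(BJ)/def2-SVP as the reference, ωB97X-D/def2-TZVP//B3LYP-D3(BJ)/def2-SVP gives a barrier, counted from the reactant at its lowest located minimum, that is 1.2 kcal/mol higher, in electronic energy in the gas phase. For the third, with B3LYP-D3(BJ)/def2-SVP as the reference, ωB97X-D/6-311+G(d,p)//B3LYP-D3(BJ)/def2-SVP gives a barrier, counted from the reactant at its lowest located minimum, that is 1.6 kcal/mol higher, in electronic energy in the gas phase.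

Now we write the barriers themselves in that same order, with the reference at the head of the column. The boryl group crosses from C7 to C4 over a barrier of 13.2 kcal/mol in electronic energy above the reactant at its lowest located minimum at B3LYP-D3(BJ)/def2-SVP in the gas phase. The next entry in the column is a barrier of 11.6 kcal/mol in electronic energy above the reactant at its lowest located minimum at M06-2X/6-31G(d)//B3LYP-D3(BJ)/def2-SVP in the gas phase. Beneath it we write a barrier of 11.7 kcal/mol in electronic energy above the reactant at its lowest located minimum at PBE0-D3(BJ)/def2-TZVP//B3LYP-D3(BJ)/def2-SVP in the gas phase. The three basis sets then take their places, starting with a barrier of 13.0 kcal/mol in electronic energy above the reactant at its lowest located minimum at ωB97X-D/def2-SVP//B3LYP-D3(BJ)/def2-SVP in the gas phase. Then comes a barrier of 14.4 kcal/mol in electronic energy above the reactant at its lowest located minimum at ωB97X-D/def2-TZVP//B3LYP-D3(BJ)/def2-SVP in the gas phase. The column ends with a barrier of 14.8 kcal/mol in electronic energy above the reactant at its lowest located minimum at ωB97X-D/6-311+G(d,p)//B3LYP-D3(BJ)/def2-SVP in the gas phase.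

What stands between the two ends of the step? Beside the reference barrier we note a 0.0 kcal/mol reaction energy in electronic energy between the reactant and the product, each at its lowest located minimum at B3LYP-D3(BJ)/def2-SVP in the gas phase. The single points on those structures include a 0.0 kcal/mol reaction energy in electronic energy between the reactant and the product, each at its lowest located minimum at M06-2X/6-31G(d)//B3LYP-D3(BJ)/def2-SVP in the gas phase. Our last entry on the board is a 0.0 kcal/mol reaction energy in electronic energy between the reactant and the product, each at its lowest located minimum at ωB97X-D/def2-TZVP//B3LYP-D3(BJ)/def2-SVP in the gas phase.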